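`c1ccc(C[C:3](CCc2nnnn2-c2ccccc2)=[O:5])cc1.[RuH:4]<-1<-2<-3<-4<-5<-6(<-[cH]7[cH]1[cH]2[cH]5[cH]4[cH]37)[O]CC[NH:1]6C>>c1ccc(C[C@H:3](CCc2nnnn2-c2ccccc2)[OH:5])cc1.[Ru:4]<-1<-2<-3<-4<-56(<-[cH]7[cH]1[cH]5[cH]4[cH]3[cH]72)[O]CC[N:1]6C`

As drawn, C3-H4 and O5-H1 form, and Ru4-H4 and N1-H1 break. The step is a transfer of two hydrogens, one from ruthenium and one from nitrogen, to a carbonyl group. In the starting complex Ru4 holds benzene and an amino alkoxide. Ru4 also carries the hydride H4, and the amine nitrogen N1 is bonded to Ru4, H1 and a methyl group, with an ethylene link joining it to the alkoxide oxygen. Behind both energies and geometries stands a neural network potential, OrbMol v2. The partner is a ketone, with C3 bonded to O5 and carrying a benzyl group and an ethylene chain that ends in a phenyl tetrazole. At the finish C3 carries the former H4 and a hydroxyl group, in a secondary alcohol, and N1 is bonded to Ru4 without H1.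

The forecaster saw the structures, the type of step, the method and a remark on the start, and no number. The forecaster took the step for the familiar outer-sphere delivery and reasoned that O5 first accepted a hydrogen bond from N1-H1, which placed C3 under H4. It judged the start to be this bound pair, a complex already organised and stabilised. It reasoned that benzene and the anionic alkoxide arm left the metal electron-rich and the hydride nucleophilic, that C3, an ordinary dialkyl ketone carbon, had no conjugation to lose, and that the remote chains added only mild crowding, and it therefore expected a low barrier. It expected a concerted but asynchronous transfer, with the hydride moving first and H1 lagging, C3-H4 still long at the transition state and Ru4-H4 only modestly stretched. It judged that nitrogen donation into the metal and an alcohol hydrogen bond partly repaid the lost metal-hydride and nitrogen-hydrogen bonds, and it reasoned that the strong new carbon-hydrogen and oxygen-hydrogen bonds left the step nearly balanced and slightly uphill.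

OrbMol v2 approximates ωB97M-V/def2-TZVPD, and a small network trained at this level on like steps corrected its electronic energies. The two molecules lie together as a single complex at the start and at the end. Gas-phase electronic energy is meant, counted from the starting form. The computation returns an activation barrier of 11.6 kcal/mol. Only one starting conformer and arrangement of the partners was followed. The second minimum sits 1.3 kcal/mol below the first. Zero-point energy is not part of the electronic energies, while a hydrogen moves in this step. This is a single step of the cycle, from a complex taken as formed.

C3-H4 is 1.18 Å at the top, and Ru4-H4 measures 2.06 Å at the top. At the top N1-H1 measures 1.14 Å, while at the top O5-H1 reads 1.41 Å. The angle Ru4-H4-C3 measures 150° at the top, and at the top the angle N1-H1-O5 comes to 172°. O5-C3 is 1.34 Å at the top, and Ru4-N1 reads 2.11 Å at the top. At the saddle point the hydride lies nearer to carbon than to the metal but still bridges both, and the proton is on the move. A stop on the way, at an ion pair in which only the hydride has moved, is not ruled out by this method, and it would mean a second saddle point. No bond lengths are given for the start and the end, as too few were checked.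

The verdicts on the forecast remain. The guess for the barrier, 8.0 kcal/mol, proved 3.6 kcal/mol too low. The guess for the end minus the start, 3.0 kcal/mol, was 4.3 kcal/mol too high. The forecast of 1.55 Å for C3-H4 at the saddle point was 0.37 Å too long, and on Ru4-H4 in the transition state the forecaster gave 1.75 Å, which is 0.31 Å too short.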